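`FC(F)(F)[C:6]1=[CH:4][C@H:9](c2ccccc2Cl)[O:7]1`

I start with the four-membered ring. C6 carries the trifluoromethyl group and is double-bonded to C4. C4 carries a hydrogen. C9 carries a hydrogen and a phenyl ring with a chlorine beside its point of attachment. O7 closes the ring between C6 and C9.

The step as drawn is `FC(F)(F)[C:6]1=[CH:4][C@H:9](c2ccccc2Cl)[O:7]1>>FC(F)(F)[C:6](/[CH:4]=[CH:9]/c1ccccc1Cl)=[O:7]`.

As drawn, from left to right, this step is a four-electron ring opening of a 2H-oxete.

Now the bonds. O7-C9 breaks. O7-C6 rises to a double bond. C4-C9 rises to a double bond. C6-C4 drops to a single bond. The ring is gone in the product, and the trifluoromethyl group stands on a carbonyl carbon.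

I fix the frame next. The saddle point and the minima on both sides were optimised at B3LYP-D3(BJ)/def2-SVP. Every other level is a single point on those structures. I have three questions. How high is the barrier at the level of the optimisation? What does each other level give? How far from the first value does each one stand, and in which direction?

Here the level is B3LYP-D3(BJ)/def2-SVP in the gas phase, energies are told in electronic energy and a barrier is measured from the reactant at its lowest located minimum, save where something else is named.

I begin with the level of the optimisation, where the calculation finds a barrier of 17.1 kcal/mol at B3LYP-D3(BJ)/def2-SVP in the gas phase, in electronic energy, above the reactant at its lowest located minimum. Next I note a barrier of 16.0 kcal/mol at B3LYP/6-31G(d)//B3LYP-D3(BJ)/def2-SVP in the gas phase, in electronic energy, above the reactant at its lowest located minimum. Then comes a barrier of 14.6 kcal/mol at B3LYP-D3(BJ)/def2-TZVP//B3LYP-D3(BJ)/def2-SVP in the gas phase, in electronic energy, above the reactant at its lowest located minimum. I change the functional and write down a barrier of 21.1 kcal/mol at PBE0-D3(BJ)/def2-SVP//B3LYP-D3(BJ)/def2-SVP in the gas phase, in electronic energy, above the reactant at its lowest located minimum. Beside it I place a barrier of 19.0 kcal/mol at PBE0-D3(BJ)/def2-TZVP//B3LYP-D3(BJ)/def2-SVP in the gas phase, in electronic energy, above the reactant at its lowest located minimum. I close the barriers with a barrier of 23.7 kcal/mol at M06-2X/def2-TZVP//B3LYP-D3(BJ)/def2-SVP in the gas phase, in electronic energy, above the reactant at its lowest located minimum.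

What about the two ends of the path? I keep the order of the levels. I start from a -31.2 kcal/mol reaction energy at B3LYP-D3(BJ)/def2-SVP in the gas phase, in electronic energy, between the reactant and the product, each at its lowest located minimum. Next stands a -31.5 kcal/mol reaction energy at B3LYP/6-31G(d)//B3LYP-D3(BJ)/def2-SVP in the gas phase, in electronic energy, between the reactant and the product, each at its lowest located minimum. Then I note a -32.1 kcal/mol reaction energy at B3LYP-D3(BJ)/def2-TZVP//B3LYP-D3(BJ)/def2-SVP in the gas phase, in electronic energy, between the reactant and the product, each at its lowest located minimum. I write down a -26.2 kcal/mol reaction energy at PBE0-D3(BJ)/def2-SVP//B3LYP-D3(BJ)/def2-SVP in the gas phase, in electronic energy, between the reactant and the product, each at its lowest located minimum. Then comes a -26.3 kcal/mol reaction energy at PBE0-D3(BJ)/def2-TZVP//B3LYP-D3(BJ)/def2-SVP in the gas phase, in electronic energy, between the reactant and the product, each at its lowest located minimum. I end this row with a -25.9 kcal/mol reaction energy at M06-2X/def2-TZVP//B3LYP-D3(BJ)/def2-SVP in the gas phase, in electronic energy, between the reactant and the product, each at its lowest located minimum.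

That leaves the third question, and I go through the levels once again. Starting at the top, with B3LYP-D3(BJ)/def2-SVP as the reference, B3LYP/6-31G(d)//B3LYP-D3(BJ)/def2-SVP gives a barrier, counted from the reactant at its lowest located minimum, that is 1.1 kcal/mol lower, in electronic energy in the gas phase. Then, with B3LYP-D3(BJ)/def2-SVP as the reference, B3LYP-D3(BJ)/def2-TZVP//B3LYP-D3(BJ)/def2-SVP gives a barrier, counted from the reactant at its lowest located minimum, that is 2.5 kcal/mol lower, in electronic energy in the gas phase. I take the next name: with B3LYP-D3(BJ)/def2-SVP as the reference, PBE0-D3(BJ)/def2-SVP//B3LYP-D3(BJ)/def2-SVP gives a barrier, counted from the reactant at its lowest located minimum, that is 4.0 kcal/mol higher, in electronic energy in the gas phase. After that, with B3LYP-D3(BJ)/def2-SVP as the reference, PBE0-D3(BJ)/def2-TZVP//B3LYP-D3(BJ)/def2-SVP gives a barrier, counted from the reactant at its lowest located minimum, that is 1.9 kcal/mol higher, in electronic energy in the gas phase. I finish the round here: with B3LYP-D3(BJ)/def2-SVP as the reference, M06-2X/def2-TZVP//B3LYP-D3(BJ)/def2-SVP gives a barrier, counted from the reactant at its lowest located minimum, that is 6.6 kcal/mol higher, in electronic energy in the gas phase.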